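The bond to be made in `CC(C)O[C-:8]([CH:6]=[CH2:2])[N+:5]#[C:4]C>>CC(C)O[C:8]1=[CH:6][CH2:2][C:4](C)=[N:5]1` is C4-C2, and it joins the terminal methylene carbon C2 of the vinyl group to the carbon C4 that carries the methyl group. In the same step C6-C2 drops to a single bond and C8-C6 rises to a double bond, while the carbon-nitrogen triple bond becomes a carbon-nitrogen double bond as drawn. The step drawn here, read from left to right, is a 1,5-electrocyclisation of a C-vinyl nitrile ylide.

The reactant `[CH2:2]=[CH:6][C-:8]([N+:5]#[C:4]C)OC(C)C` holds the change in a row of five atoms, C2, C6, C8, N5 and C4 in that sequence, with a carbon-carbon double bond at one end of the row and a carbon-nitrogen triple bond at the other. C8 stands in the middle of the row and bears the formal negative charge; its neighbour N5 bears the formal positive charge. C8 also carries the isopropoxy group, attached through oxygen, and has no hydrogen. C6 carries one hydrogen and C2 carries two. N5 is bonded to C8 and C4 and to nothing else. C4 carries the methyl group and has no hydrogen. C8-N5 is drawn as a single bond on both sides of the arrow.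

The product `C[C:4]1=[N:5][C:8](OC(C)C)=[CH:6][CH2:2]1` is neutral as drawn: the two formal charges of the reactant are gone. Its five-membered ring consists of C8, C6, C2, C4 and N5. The ring holds one carbon-carbon double bond, C8-C6, and one carbon-nitrogen double bond, between C4 and N5. C2 keeps its two hydrogens and is now the ring's methylene group, lying between C6 and C4. C6 keeps its one hydrogen. The ring nitrogen N5 stands between the carbon with the methyl group and the carbon with the isopropoxy group. Both substituents stay on the atoms that carried them in the reactant, and each hydrogen stays on its carbon.

At B3LYP-D3(BJ)/def2-SVP in the gas phase: electronic energies, counted from the minimum at the reactant end of the path; a bond's progress is the share made of its change in Wiberg bond order between the path's two ends. The barrier comes to 9.0 kcal/mol, the reaction energy to -46.3 kcal/mol. The saddle point has C4-C2 at 2.48 Å (bond order 0.30). At the saddle point the forming bond has come 24% of its way; its class, 66 steps computed alike, has a median of 25%, with eight of ten from 24% to 25%: this step lies at the lower edge of that span, within a point of its end. These steps split at their median reaction energy, -42.9 kcal/mol: the more downhill half has its saddle points at a median of 24%, the other half at 25%: within a point of each other: in this class the two halves do not part; this step is of the more downhill half. Three classes, computed alike and ordered by their median reaction energies, each with that median and, behind it, the median of how far the bonds have come at its saddle points: this step's own class, 66 steps: -42.9 kcal/mol, 25%; 39 steps of the kind an uncatalysed four-centre hydrosilylation of carbon dioxide: -12.1 kcal/mol, 49%; 110 steps of the kind a Chugaev elimination: +5.0 kcal/mol, 46%. On a next step of this step's class allow for one point to either side of the class's median: eight of ten or more of its steps lie within that. This step's reaction energy is better taken from ωB97M-V/def2-TZVP, which on the same geometries gives -53.4 kcal/mol. At ωB97M-V/def2-TZVP the median reaction energy for this step's class would be about -51 kcal/mol in place of -42.9 kcal/mol.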